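The bromo member: `Fc1ccccc1[C:9]#[N+:7][S-:3].C[C:6]#[C:8]Br>>C[c:6]1[s:3][n:7][c:9](-c2ccccc2F)[c:8]1Br`

The hydroxymethyl member: `Fc1ccccc1[C:9]#[N+:7][S-:3].C[C:6]#[C:8]CO>>C[c:6]1[s:3][n:7][c:9](-c2ccccc2F)[c:8]1CO`

The two reactions shown share their class: either one, taken from left to right as drawn, is a 1,3-dipolar cycloaddition of a nitrile sulfide to an alkyne.

One group separates the two: the alkyne of the bromo member carries a bromine atom on C8, and the alkyne of the hydroxymethyl member carries a hydroxymethyl group on that same carbon. On the left-hand side of each reaction stand two molecules. One is the nitrile sulfide, the same in both members: a fluorophenyl ring on a chain of three atoms, C9, N7 and S3, with a triple bond between C9 and N7, a positive formal charge on N7 and a negative one on S3. The other is the alkyne, with a triple bond between C6 and C8 and a methyl group on C6. On the right-hand side of each stands one molecule, built around a five-membered ring and carrying no formal charges. The ring runs S3, N7, C9, C8, C6 and back to S3. It holds two bonds that the left-hand side lacks: C9-C8 forms, and S3-C6 forms. The triple bonds between C9 and N7 and between C6 and C8 are gone; each of those atom pairs stays joined as neighbours in the ring. The changed group sits directly on C8, an atom whose bonds change, on both sides of the reaction. In the bromo member, the bromine atom is bonded to C8 itself. In the hydroxymethyl member, the methylene carbon is bonded to C8, and the oxygen stands one atom further off.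

Neither the level nor the medium changes: each number is a reaction energy at B3LYP-D3(BJ)/def2-SVP in the gas phase; both reaction energies are defined alike: the difference between the separate, relaxed molecules of the two sides, with the left-hand side subtracted; reaction energies are ranked with their signs, the more negative being the lower, and not ranked at 1.0 kcal/mol or less apart; the four numbers rest on the structures optimised at B3LYP-D3(BJ)/def2-SVP, on which the harmonic frequencies are computed at the same level; the conditions behind a free energy are an ideal gas at 1 atm for each molecule, and 298.15 K; a product that is one molecule has less free motion than the two reactants had, and only the free energy counts that loss of entropy.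

The bromo member's reaction energy in electronic energy amounts to -81.2 kcal/mol, the hydroxymethyl member's to -80.4 kcal/mol: too close to call, the difference being 0.8 kcal/mol.

In free energy the bromo member shows a reaction energy of -64.8 kcal/mol, the hydroxymethyl member one of -60.2 kcal/mol; the two differ by 4.6 kcal/mol, with the bromo member the lower.

Run the hydroxymethyl member's reaction forwards and the bromo member's backwards, on paper: the energy of that exchange is the hydroxymethyl member's reaction energy less the bromo member's.

From electronic energy to free energy, +16.4 kcal/mol is the shift of the bromo member's reaction energy and +20.2 kcal/mol that of the hydroxymethyl member's; the difference between the two changes by 3.8 kcal/mol, from +0.8 kcal/mol to +4.6 kcal/mol.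

For 363 counted pairs from 281 reactions of the class, a pair's difference changes by a median of 0.3 kcal/mol, against 16.9 kcal/mol for a reaction energy alone, both as sizes; in eight pairs out of ten the change is 0.8 kcal/mol or less; of 186 pairs with a lower member in electronic energy, that member is still the lower in free energy in 170, the other one in none, and the call is too close in 16; this pair is one of the pairs counted for the class.

If a pair is a new one of this class, estimate the difference in free energy by the one in electronic energy; eight times out of ten the two lie within 0.8 kcal/mol; the ranking is kept in 170 of 186 ranked pairs; single reaction energies are shifted at least twice as much, 16.9 kcal/mol against 0.3 kcal/mol in the median; the counts compare one setting with the other and give no verdict on the harmonic treatment.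

The rule, applied to this pair, misses by 3.8 kcal/mol, outside the 0.8 kcal/mol allowed; and a ranking is possible in free energy (the bromo member lower) but not in electronic energy.

How often such an estimate holds was counted on some computed cases of the class; for further cases it may hold less often.

On the same geometries the more reliable ωB97M-V/def2-TZVP gives electronic reaction energies of -89.9 kcal/mol for the bromo member and -87.2 kcal/mol for the hydroxymethyl member. By those values the bromo member has the lower reaction energy.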